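`C/[N+:7]([CH2-:9])=[CH:5]/[C:1](C)=O.CO[CH:4]=[CH2:6]>>CO[C@H:4]1[CH2:9][N:7](C)[C@H:5]([C:1](C)=O)[CH2:6]1`

`C=C/[CH:5]=[N+:7](/C)[CH2-:9].CO[CH:4]=[CH2:6]>>C=C[C@@H:5]1[N:7](C)[CH2:9][C@@H:4](OC)[CH2:6]1`

As drawn, from left to right, either reaction is a 1,3-dipolar cycloaddition of an azomethine ylide to an alkene.

What stays the same in the acetyl member and the vinyl member is the alkene, methyl vinyl ether, and the skeleton of the ylide. In the alkene, C4 carries the methoxy group and is double-bonded to the terminal methylene carbon C6. In the ylide, N7 carries a positive charge and a methyl group; it is double-bonded to the methine carbon C5 and single-bonded to C9, a methylene carbon with a negative charge. Two new bonds form in each reaction: C5-C6 and C9-C4. No bond breaks as drawn, and C6-C4 drops to a single bond. The one changed group stands on C5, an atom of the ylide that forms one of the new bonds: the acetyl member has an acetyl group there, joined through its carbonyl carbon C1, and the vinyl member has a vinyl group. Each product is a pyrrolidine with a methyl group on nitrogen, a saturated five-membered ring of C4, C9, N7, C5 and C6. In it, N7 is a neutral amine nitrogen, single-bonded to C5 and C9. The methoxy group stays on C4, and the changed group stays on C5.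

Either member's barrier starts from the separated molecules; a gap is called only where it is larger than 1.0 kcal/mol; the kind of energy and the medium stay the same throughout: electronic energy, in the gas phase; the geometries come from B3LYP-D3(BJ)/def2-SVP for both levels. For the acetyl member the barrier at M06-2X/def2-TZVP is 10.6 kcal/mol, for the vinyl member it is 6.4 kcal/mol; the gap is 4.2 kcal/mol, and the lower barrier is the vinyl member's. At ωB97M-V/def2-TZVP the calculation gives 10.2 kcal/mol for the acetyl member and 5.5 kcal/mol for the vinyl member; between the two lies a gap of 4.7 kcal/mol, the vinyl member being the lower. Set against M06-2X/def2-TZVP, ωB97M-V/def2-TZVP moves the acetyl member's barrier by -0.4 kcal/mol and the vinyl member's by -0.9 kcal/mol: the gap (the vinyl member's barrier less the acetyl member's) goes from -4.2 kcal/mol to -4.7 kcal/mol and so moves by 0.5 kcal/mol. Among 93 counted pairs that 110 reactions of the class form, a gap moves by 0.2 kcal/mol in the median where a barrier moves by 0.2 kcal/mol (sizes alone), and by 0.4 kcal/mol or less in eight pairs of ten; where the gap is called at M06-2X/def2-TZVP, in 60 pairs, the order holds at ωB97M-V/def2-TZVP in 56, turns in none and is too close to call in 4; this pair is among those counted. If a further pair of this class is in question, the estimate of the gap at ωB97M-V/def2-TZVP is the gap at M06-2X/def2-TZVP, to within 0.4 kcal/mol in eight cases of ten; a barrier by itself moves by 0.2 kcal/mol in the median, no further than a gap (0.2 kcal/mol); none of these numbers says how accurate either level is. Here the gap moves by 0.5 kcal/mol, which is beyond the allowance of 0.4 kcal/mol; the pair's order holds: the vinyl member has the lower barrier at M06-2X/def2-TZVP and at ωB97M-V/def2-TZVP.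

How often such an estimate holds was counted on some computed cases of the class; for further cases it may hold less often.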